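In `C/[N:6]=[CH:4]/C.C/[N:8]=[CH:7]\N>>C[N:8]1[CH:7](N)[N:6](C)[CH:4]1C`, which bonds change, and what does the barrier of this step come to in two kinds of calculation?

Two bonds have to be made, C7-N6 and N8-C4, and two double bonds give way: C7-N8 and C4-N6 each drops to a single bond. Steps of two public data sets, computed anew, with the same pattern of forming, breaking and order-changing bonds between the same elements make up its class.

Now the two molecules. One is an imine, `C/[N:6]=[CH:4]/C`. Its carbon C4 carries a methyl group and one hydrogen, and its nitrogen N6 carries a methyl group; as drawn, these two methyl groups stand on opposite sides of the double bond. The other is an amidine, `C/[N:8]=[CH:7]\N`. Its carbon C7 carries an amino group and one hydrogen, and its nitrogen N8 carries a methyl group; as drawn, the amino group and that methyl group stand on the same side of the double bond. The amino nitrogen has two hydrogens, and none of its bonds changes.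

Each molecule brings the carbon and the nitrogen of one double bond, and the pairing is crossed: C7 of the amidine bonds to N6 of the imine, and C4 of the imine bonds to N8 of the amidine. At the saddle point, the reacting atoms C7, N6, C4 and N8 form a ring of four atoms. Neither reactant has a ring as drawn, and no atom on either side carries a formal charge. No hydrogen changes its place.

The product, `C[N:8]1[CH:7](N)[N:6](C)[CH:4]1C`, has a new ring of four atoms in which carbon and nitrogen alternate. C7 now bears two ring nitrogens, the amino group and a hydrogen; C4 bears two ring nitrogens, a methyl group and a hydrogen; N6 and N8 each bear two ring carbons and a methyl group.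

Electronic energies in the gas phase, barriers from the separated molecules; both levels on geometries from B3LYP-D3(BJ)/def2-SVP. Between B3LYP/def2-SVP and B3LYP-D3(BJ)/def2-SVP this step's barrier moves by -6.7 kcal/mol: from 44.5 kcal/mol to 37.8 kcal/mol. Over 31 steps of the class, computed alike, that change has a median of -6.5 kcal/mol; its middle eight tenths run from -6.9 kcal/mol to -5.5 kcal/mol: this step lies inside that span. What to allow for on a next step of this class computed alike: 1.0 kcal/mol around the barrier at B3LYP/def2-SVP with the class's median added, as in eight of ten or more of these steps. For this step the sum is 38.0 kcal/mol and the barrier at B3LYP-D3(BJ)/def2-SVP 37.8 kcal/mol: 0.2 kcal/mol apart, within the allowance; with nothing added the two barriers lie 6.7 kcal/mol apart; this step is itself among the 31 steps counted.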